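`C/[CH:2]=[CH:6]\[CH3:8].C/[N:7]=[CH:5]/C`

A methyl group sits on each of C2, C5 and N7 in `C/[CH:2]=[CH:6]\[CH3:8].C/[N:7]=[CH:5]/C>>C[NH:7][CH:5](C)[CH:2](C)[CH:6]=[CH2:8]`, and C8 is itself the carbon of a methyl group, with H8 as one of its three hydrogens. C2, C6 and C5 each carry one hydrogen, and N7 carries none.

A carbon-carbon bond forms, a hydrogen-nitrogen bond forms, a carbon-hydrogen bond breaks, a carbon-carbon single bond becomes a double bond, a carbon-carbon double bond becomes a single bond and a carbon-nitrogen double bond becomes a single bond: this step and the other members of its class, steps that start from two molecules, taken from a public data set and computed anew, share this pattern of bonds. The class takes in which changing bonds share an atom and leaves out all else in a structure; in size the members go up to 10 non-hydrogen atoms.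

What are the two molecules? `C/[CH:2]=[CH:6]\[CH3:8]` is a butene with its double bond between C2 and C6. `C/[N:7]=[CH:5]/C` is an imine with its double bond between C5 and N7.

Which atoms link the two molecules? C5-C2 forms, joining carbon to carbon. H8 passes from one molecule to the other: C8-H8 breaks and N7-H8 forms.

What happens to the double bonds? C6-C2 drops to a single bond, C8-C6 rises to a double bond, and C5-N7 drops to a single bond. At the saddle point the reacting atoms form a ring of six atoms.

What is new in the product? In `C[NH:7][CH:5](C)[CH:2](C)[CH:6]=[CH2:8]` the double bond stands at the end of the chain, with C8 as a methylene end and C6 bearing one hydrogen. C2 and C5 are neighbours, each bearing a methyl group and one hydrogen, and N7 now bears the former H8.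

Measured from the separated molecules, the two barriers share one level, B3LYP-D3(BJ)/def2-SVP, which also gave geometries and harmonic frequencies; each gas counts as ideal, 1 atm, 298.15 K; in this class two molecules meet at the saddle point. A free energy of activation holds more than the electronic barrier: the changes in zero-point energy and thermal enthalpy, and the entropy change times minus the temperature. In electronic energy the barrier is 26.9 kcal/mol, in free energy 39.0 kcal/mol: this step's correction comes to +12.1 kcal/mol. At the saddle point the two partners travel and tumble as one body; the free motion that is lost shows in the entropy term, +13.6 kcal/mol by itself.

In the 34 steps counted for this class the median correction is +11.7 kcal/mol, four in five from +10.7 kcal/mol to +12.2 kcal/mol; this step's correction lies inside that range. To estimate a further step of this class, add 11.7 kcal/mol to its electronic barrier and expect to be within 1.0 kcal/mol, as for at least four in five counted steps. Checked on this step itself: 38.6 kcal/mol from the rule, 39.0 kcal/mol from the calculation, a distance of 0.4 kcal/mol, inside the margin. With the geometries unchanged, a better level, ωB97M-V/def2-TZVP, gives this step an electronic barrier of 35.0 kcal/mol.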